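Notes on one step, structures first. The oxime `C/[CH:2]=[N:3]\O` carries a methyl group and one hydrogen on C2 and a hydroxyl group on N3, and a double bond joins C2 and N3; as drawn, the methyl group and the hydroxyl group stand on the same side of that double bond. Ethanol, `[OH:7][CH2:4][CH3:6]`, has H7 on O7 and O7 on the methylene carbon C4, which bears two hydrogens and the methyl carbon C6. C6 bears three hydrogens and has C4 as its one carbon neighbour. All species are drawn uncharged. The whole step as drawn is `C/[CH:2]=[N:3]\O.[OH:7][CH2:4][CH3:6]>>[O:7]=[CH2:4].C[CH:2]([NH:3]O)[CH3:6]`. By its class are meant the steps of two public data sets, computed anew, that share its pattern of bonds formed, broken and changed in order between the same elements.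

Six bonds change: two form, two break, and two change order. On the ethanol side, C4-C6 breaks and O7-H7 breaks. C6 goes over to the oxime carbon with its three hydrogens, and C6-C2 forms. H7 goes over to the oxime nitrogen, and H7-N3 forms. C4-O7 rises to a double bond, and C2-N3 drops to a single bond. At the saddle point the reacting atoms form a ring of six atoms, running C2, C6, C4, O7, H7, N3 and back to C2. The hydroxyl group on N3, the methyl group and hydrogen on C2, and the two hydrogens on C4 all stay where they are drawn.

Two molecules come out. One is formaldehyde, `[CH2:4]=[O:7]`, made of C4 and O7. The other is the hydroxylamine `C[CH:2]([CH3:6])[NH:3]O`, in which C2 bears two methyl groups and N3 bears the former H7 beside its hydroxyl group.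

Both barriers are electronic energies in the gas phase, counted from the separated molecules, on geometries from B3LYP-D3(BJ)/def2-SVP. From M06-2X/def2-TZVP to ωB97M-V/def2-TZVP this step's barrier goes from 74.7 kcal/mol to 75.2 kcal/mol: by +0.5 kcal/mol. The 130 steps of its class computed alike show +0.6 kcal/mol in the median for that change, eight of ten between -0.6 kcal/mol and +1.4 kcal/mol: this step lies inside that span. For a next step of this class computed alike: add the class's median to the barrier at M06-2X/def2-TZVP and allow for 1.2 kcal/mol: in eight of ten or more of these steps the sum lay that near the barrier at ωB97M-V/def2-TZVP. For this step too the sum came within the allowance: 75.3 kcal/mol, 0.1 kcal/mol from its barrier at ωB97M-V/def2-TZVP; without the median added the miss is 0.5 kcal/mol; this step is itself among the 130 steps counted.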